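The carbamoyl reactant `C/[CH:4]=[CH:2]/[CH2:6][CH2:8]/[CH:5]=[CH:7]/C(N)=O` and the 3-furyl reactant `C/[CH:4]=[CH:2]/[CH2:6][CH2:8]/[CH:5]=[CH:7]/c1ccoc1` share one skeleton. A methyl group sits on C4, and C4 is double-bonded to C2. C2 is joined to C6, C6 to C8 and C8 to C5, and C5 is double-bonded to C7, which bears the group that varies. In the step, C4-C7 forms and C6-C8 breaks, and the reacting atoms form a ring of six atoms, a chair in both members. In the product `C[C@@H:4]([CH:2]=[CH2:6])[C@@H:7](C(N)=O)[CH:5]=[CH2:8]`, C4 bears the methyl group, C7 bears the carbamoyl group, and C2-C6 and C8-C5 are the double bonds. The 3-furyl product `C[C@@H:4]([CH:2]=[CH2:6])[C@@H:7](c1ccoc1)[CH:5]=[CH2:8]` differs only in the group on C7. The one change therefore stands directly on an atom that gains a bond.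

From these structures the forecaster reasoned that a group on C7 would act in two opposed ways. It reasoned that the group would conjugate with C5-C7 in the reactant and would stabilise radical-like character on C7 in the transition state. The net effect should be the difference between these two stabilisations. The forecaster judged that the 3-furyl ring would take up the spin across the whole ring and that its conjugation with the alkene in the reactant would be modest. It argued that the amide nitrogen would dampen the spin-delocalising ability of the carbonyl and that the conjugation of the carbamoyl group in the reactant would remain real. The forecaster concluded that the carbamoyl group would gain less than the 3-furyl ring from reactant to transition state. The forecaster expected the 3-furyl member to have the lower barrier and guessed a definite gap between the two.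

Barriers are counted from the reactant at its lowest located minimum; unless something else is named they are given in electronic energy, in the gas phase, at ωB97M-V/def2-TZVP//B3LYP-D3(BJ)/def2-SVP. The blind forecast that the 3-furyl member would have the lower barrier does not hold: the barrier in electronic energy above the reactant at its lowest located minimum at ωB97M-V/def2-TZVP//B3LYP-D3(BJ)/def2-SVP in the gas phase for the 3-furyl member, 40.0 kcal/mol, is higher than that for the carbamoyl member, 38.4 kcal/mol. On the size of the difference, the blind forecast of 1.5 kcal/mol for the gap by which the 3-furyl member would lie below the other, both barriers taken in electronic energy above the reactant at its lowest located minimum at ωB97M-V/def2-TZVP//B3LYP-D3(BJ)/def2-SVP in the gas phase, came out 3.1 kcal/mol too large. Taken from one member to the other, the barrier in electronic energy above the reactant at its lowest located minimum at ωB97M-V/def2-TZVP//B3LYP-D3(BJ)/def2-SVP in the gas phase of the 3-furyl member lies 1.6 kcal/mol above that of the carbamoyl member.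

The questions at the transition state concern C4-C7, the new bond on C7, and then C6-C8. The charges are IAO charges and the bond orders are of Wiberg's kind, in the IAO basis, at B3LYP-D3(BJ)/def2-SVP. The two members are about the same in the share of its change in bond order that C4-C7 has made, the share of its change in bond order that C6-C8 has made, the charge on C4, the charge on C6 and the charge on C8, all at the transition state. At C7 itself, the charge on C7 at the transition state of the 3-furyl member, -0.13 e, is more positive than that at the transition state of the carbamoyl member, -0.19 e. For the position along the path, the transition state is central in both members. For the end of the step, the reaction energy in electronic energy between the separate, relaxed molecules of the two sides at ωB97M-V/def2-TZVP//B3LYP-D3(BJ)/def2-SVP in the gas phase for the carbamoyl member, 3.6 kcal/mol, is lower than that for the 3-furyl member, 5.4 kcal/mol. Finally, the barrier in electronic energy above the reactant at its lowest located minimum at B3LYP-D3(BJ)/def2-SVP in the gas phase for the carbamoyl member, 32.1 kcal/mol, is lower than that for the 3-furyl member, 34.4 kcal/mol.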